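Hand someone this drawing, `[CH:7]#[N+:2][CH2-:9].C[Se][CH:6]=[CH2:4]>>C[Se][C@H:6]1[CH2:9][N:2]=[CH:7][CH2:4]1`, and the thought that comes at once is of a five-membered ring closing. As drawn, from left to right, this step is a 1,3-dipolar cycloaddition of a nitrile ylide to an alkene. Partner A is `[CH:7]#[N+:2][CH2-:9]`, which bears N2, C7 and C9, and partner B is `[CH2:4]=[CH:6][Se]C`, which bears C4 and C6. Partner A brings three ring atoms in a row, C7, N2 and C9, and partner B brings two, C4 and C6, so the count comes to five. Two new carbon-carbon bonds must form, C7-C4 and C9-C6. The double bond C4-C6 drops to a single bond, and the triple bond N2-C7 drops to a double bond. The methylseleno group stays outside the ring on C6, and C4 is the bare methylene end of the alkene.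

The forecaster reasoned that this dipole belongs among the most reactive of its kind and that the barrier should be low. The forecaster thought that the lone pairs on selenium would push electron density onto C4. That should make C4 the nucleophilic end of the alkene. The forecaster pictured C4 reaching toward the nitrile carbon C7, which it took for the electrophilic end, probably mistakenly, since in a simple nitrile ylide that carbon is usually the nucleophilic end. It expected C7-C4 to be the shorter of the two forming bonds at the transition state. C9-C6 should stay clearly longer because it must form at the substituted carbon next to selenium. The forecaster concluded that so reactive a dipole should reach an early transition state with both forming bonds still long. The forecaster guessed one figure for the barrier and one for each of the two lengths.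

Now to the calculation, and to the geometry of the pass between the two ends. The path has a single stage, and its saddle point carries a single imaginary frequency of 362i cm-1. How long are the two forming bonds up there? The optimised structure has a C7-C4 distance of 2.35 Å at the transition state. The forecast of 2.20 Å for C7-C4 came out 0.15 Å too short, which counts as a hit. At the carbon that carries selenium, the calculation has a C9-C6 distance of 2.56 Å. The forecast of 2.60 Å for C9-C6 came out 0.04 Å too long, which counts as a hit. Side by side, C7-C4 at the transition state, 2.35 Å, is shorter than C9-C6, 2.56 Å. For scale, the closed ring has a C7-C4 distance of 1.51 Å at the product end of the path and a C9-C6 distance of 1.55 Å. In the motion that carries the structure over the saddle, C7-C4 makes up 58% of the stretching of the two forming bonds in the imaginary mode, and C9-C6 makes up 42% of the stretching of the two forming bonds in the imaginary mode.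

Lengths are one measure, and the electrons give another. For the bonding itself, the bond orders are of Wiberg's kind, in the IAO basis and the charges are IAO charges, at B3LYP-D3(BJ)/def2-SVP. The saddle point shows a bond order of 0.27 for C7-C4 at the transition state and a bond order of 0.22 for C9-C6. In the same structure, the two carbons of the alkene share a bond order of 1.70 for C4-C6, and N2 and C9 share a bond order of 1.47 for N2-C9. Set against the whole change from one end of the path to the other, C7-C4 stands at 27% of its change in bond order, and C9-C6 stands at 22% of its change in bond order. The two forming bonds have made 25% of their change in bond order on average. At the transition state, C7-C4 and C9-C6 are about equally far along. The blind forecast that the transition state would be early holds: the transition state is early. As for charge between the two molecules, partner A has given up 0.13 e of charge at the transition state, and partner B has taken up 0.13 e of charge at the transition state.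

That leaves the energy, which is what a chemist planning the reaction would ask about. Here the level is ωB97M-V/def2-TZVP//B3LYP-D3(BJ)/def2-SVP in the gas phase, the energies are given in electronic energy and a barrier is counted from the complex of the two partners, unless something else is named. The price of bending the two molecules into place comes up next. The electronic distortion energy of partner A at B3LYP-D3(BJ)/def2-SVP in the gas phase, 9.6 kcal/mol, is larger than that of partner B, 6.8 kcal/mol. Against that stands an electronic interaction energy of -12.2 kcal/mol between the two distorted partners at the transition state at B3LYP-D3(BJ)/def2-SVP in the gas phase. Over the whole step, the calculation has a -73.6 kcal/mol reaction energy at ωB97M-V/def2-TZVP//B3LYP-D3(BJ)/def2-SVP in the gas phase, in electronic energy, between the minima at the two ends of the path. The surroundings get a look as well. At B3LYP-D3(BJ)/def2-SVP, in electronic energy, the SMD (solvation model based on density) continuum model of acetonitrile in place of the gas phase raises the barrier, counted from the separated molecules, by 1.2 kcal/mol. At B3LYP-D3(BJ)/def2-SVP, in electronic energy, the SMD (solvation model based on density) continuum model of toluene in place of the gas phase moves the barrier, counted from the separated molecules, by 0.2 kcal/mol: the two values count as about the same. The height of the climb itself comes at the end. Level after level on the same structures (the saddle point and the minima on both sides, from B3LYP-D3(BJ)/def2-SVP), the barrier in electronic energy above the complex of the two partners in the gas phase reads 7.0 kcal/mol at B3LYP-D3(BJ)/def2-SVP, 8.3 kcal/mol at B3LYP/6-31G(d), 8.4 kcal/mol at M06-2X/def2-TZVP, 8.7 kcal/mol at ωB97X-D/def2-SVP and 8.2 kcal/mol at ωB97M-V/def2-TZVP. The blind forecast of 9.0 kcal/mol for the barrier in electronic energy above the complex of the two partners at ωB97M-V/def2-TZVP//B3LYP-D3(BJ)/def2-SVP in the gas phase came out 0.8 kcal/mol too high, which counts as a hit.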